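Look first at what is attached to the reacting atoms in `N#Cc1cccc[c:7]1[N+:2]#[C-:1]>>N#Cc1cccc[c:7]1[C:1]#[N:2]`. C7 is a ring carbon. It carries N2, and N2 carries the terminal carbon C1, with a formal plus charge on N2 and a formal minus charge on C1. The ring atom beside C7 bears a cyano group, which takes no part in the bond changes as drawn. As drawn, from left to right, this step is a rearrangement of an isocyanide to a nitrile.

What has to change? C7-N2 breaks and C7-C1 forms. The product carries no formal charges and has two cyano groups on neighbouring ring atoms. C1 and N2 stay bonded to each other, drawn triple at both ends of the arrow. The drawing says nothing about the height of the saddle point between the two minima, and a sceptic asks at once: high by which level's reckoning? The saddle point and the minima on both sides were optimised at B3LYP-D3(BJ)/def2-SVP, and every other level here is a single point on those structures. So three things have to be known. What barrier does each level give? What reaction energy does each give? And how large is the shift between each single point and the geometry's own level?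

The setting, unless another is named: electronic energy, B3LYP-D3(BJ)/def2-SVP, the gas phase, with a barrier measured from the reactant at its lowest located minimum. For the optimised structures, the calculation finds a barrier that comes to 42.3 kcal/mol above the reactant at its lowest located minimum, in electronic energy at B3LYP-D3(BJ)/def2-SVP in the gas phase. The first single point brings a barrier that comes to 37.5 kcal/mol above the reactant at its lowest located minimum, in electronic energy at M06-2X/6-311+G(d,p)//B3LYP-D3(BJ)/def2-SVP in the gas phase. The second brings a barrier that comes to 38.7 kcal/mol above the reactant at its lowest located minimum, in electronic energy at ωB97X-D/6-311+G(d,p)//B3LYP-D3(BJ)/def2-SVP in the gas phase.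

Now the two ends of the arrow. The optimised minima are separated by a reaction energy that comes to -18.6 kcal/mol between the reactant and the product, each at its lowest located minimum, in electronic energy at B3LYP-D3(BJ)/def2-SVP in the gas phase. The first single point yields a reaction energy that comes to -18.9 kcal/mol between the reactant and the product, each at its lowest located minimum, in electronic energy at M06-2X/6-311+G(d,p)//B3LYP-D3(BJ)/def2-SVP in the gas phase. The second yields a reaction energy that comes to -20.1 kcal/mol between the reactant and the product, each at its lowest located minimum, in electronic energy at ωB97X-D/6-311+G(d,p)//B3LYP-D3(BJ)/def2-SVP in the gas phase.

What is the size of the shift at the saddle point, taken against the level of the geometry? In electronic energy in the gas phase, the change from B3LYP-D3(BJ)/def2-SVP to M06-2X/6-311+G(d,p)//B3LYP-D3(BJ)/def2-SVP lowers the barrier, counted from the reactant at its lowest located minimum, by 4.8 kcal/mol. And for the remaining single point? In electronic energy in the gas phase, the change from B3LYP-D3(BJ)/def2-SVP to ωB97X-D/6-311+G(d,p)//B3LYP-D3(BJ)/def2-SVP lowers the barrier, counted from the reactant at its lowest located minimum, by 3.6 kcal/mol.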